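A: The step is `C=C(C)[C:2](=O)[C:5](=[O:1])[O:7]O>>[O+:1]#[C-:5].C=C(C)[C:2](=O)[O:7]O`. C2-O7 forms, and C5-C2 and C5-O7 break. C5-O1 is drawn double on the left and triple in the carbon monoxide on the right.

B: So C5 leaves with O1 as carbon monoxide, and O7 ends on C2? What stays untouched?

A: C5 is bonded to both C2 and O7 in the reactant, and C2 and O7 are joined directly in the product. O7 keeps its oxygen neighbour of the peroxy group, and the alkene on C2 stays as drawn.

B: Where was the saddle point located?

A: The saddle point and the minima on both sides were optimised at B3LYP-D3(BJ)/def2-SVP, in the gas phase. At the saddle point, C2, C5 and O7 form a ring of three atoms, and C5-O1 lies outside it.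

B: What is open, then? How high is the barrier at the level of these structures, what is the reaction energy, and how far do those numbers differ at the other levels?

A: Energies first. Energies are given in electronic energy at B3LYP-D3(BJ)/def2-SVP in the gas phase, unless something else is named, and a barrier is counted from the minimum at the reactant end of the path. For this step the calculation finds a barrier of 46.6 kcal/mol in electronic energy above the minimum at the reactant end of the path at B3LYP-D3(BJ)/def2-SVP in the gas phase. The path closes with a reaction energy of -3.6 kcal/mol in electronic energy between the minima at the two ends of the path at B3LYP-D3(BJ)/def2-SVP in the gas phase.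

B: Now the single points on those same structures. Which level comes next?

A: The first single point brings a barrier of 46.4 kcal/mol in electronic energy above the minimum at the reactant end of the path at B3LYP/def2-SVP//B3LYP-D3(BJ)/def2-SVP in the gas phase. For the two ends of the path it brings a reaction energy of -5.1 kcal/mol in electronic energy between the minima at the two ends of the path at B3LYP/def2-SVP//B3LYP-D3(BJ)/def2-SVP in the gas phase. In electronic energy in the gas phase, the change from B3LYP-D3(BJ)/def2-SVP to B3LYP/def2-SVP//B3LYP-D3(BJ)/def2-SVP moves the barrier, counted from the minimum at the reactant end of the path, by 0.2 kcal/mol, which counts as about the same.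

B: And a level with a different functional and a different basis set?

A: The next single point brings a barrier of 47.7 kcal/mol in electronic energy above the minimum at the reactant end of the path at M06-2X/def2-TZVP//B3LYP-D3(BJ)/def2-SVP in the gas phase. For the two ends of the path it brings a reaction energy of -9.3 kcal/mol in electronic energy between the minima at the two ends of the path at M06-2X/def2-TZVP//B3LYP-D3(BJ)/def2-SVP in the gas phase. In electronic energy in the gas phase, the change from B3LYP-D3(BJ)/def2-SVP to M06-2X/def2-TZVP//B3LYP-D3(BJ)/def2-SVP raises the barrier, counted from the minimum at the reactant end of the path, by 1.1 kcal/mol.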